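`Brc1ccc([C:9]2=[CH:5][CH:2]=[CH:6][C@H:4]2[SiH3:7])cc1`

Bonds to make and break: Si7-C6 forms and Si7-C4 breaks. In the same step, C4-C9 rises to a double bond and C2-C5 rises to a double bond, while C6-C2 drops to a single bond and C5-C9 drops to a single bond. That is the whole change: the silicon goes from one ring carbon to its neighbour, and the two double bonds of the ring shift with it.

The reactant is `[SiH3][C@@H]1C=CC=C1c1ccc(Br)cc1`; with labels on the reacting atoms it is `Brc1ccc([C:9]2=[CH:5][CH:2]=[CH:6][C@H:4]2[SiH3:7])cc1`. The molecule is a five-membered carbon ring with two double bonds and one saturated carbon, plus a bromophenyl group with the bromine para to the ring. Going round the ring: C4, C9, C5, C2, C6, back to C4. C4 is the saturated carbon and the stereocentre. It carries Si7, a silyl group with three hydrogens on silicon, and one hydrogen of its own. C9, its ring neighbour on one side, bears the bromophenyl group and has no hydrogen. C6, its ring neighbour on the other side, bears one hydrogen and no other group. C5 and C2 each bear one hydrogen as well.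

The product is `[SiH3][C@@H]1C=CC(c2ccc(Br)cc2)=C1`, labelled `Brc1ccc([C:9]2=[CH:4][C@H:6]([SiH3:7])[CH:2]=[CH:5]2)cc1`, an isomer of the reactant. Its ring holds the same atoms in the same order. C6 is now the saturated carbon and the stereocentre, with Si7 and its one hydrogen. C4 keeps its hydrogen and stands between C9 and C6. C9 keeps the bromophenyl group, and that group keeps all its bonds. In the reactant, the carbon with the silyl group and the carbon with the bromophenyl group are directly bonded; in the product, C4 separates them on the short way round the ring.

For this reaction's class there is a card, counted over 43 reactions that we computed ourselves; as drawn, each is a [1,5]-sigmatropic shift of a silyl group around a cyclopentadiene ring, and each has a path that joins its two ends; all of them are computed here along the path that moves the silyl group from the saturated ring carbon to the neighbouring ring carbon on the side away from the ring's other group, and start from a 5-(dimethylsilyl)cyclopentadiene with a group at position 1, a 5-silylcyclopentadiene with a group at position 1 or a 5-(trimethylsilyl)cyclopentadiene with a group at position 1. At ωB97M-V/def2-TZVP//B3LYP-D3(BJ)/def2-SVP in the gas phase, all energies are electronic; a barrier counts from the minimum at the reactant end of the path. From 12.3 kcal/mol to 14.3 kcal/mol run the middle eight tenths of the card's barriers; the median of all is 12.8 kcal/mol. The card's test on itself: each member is left out in turn and given the median of the others; the mean absolute error is 0.7 kcal/mol, and 91% of the estimates lie within two kcal/mol. The card's estimate for this reaction, made without it, comes to 12.8 kcal/mol. Its calculated barrier is 12.6 kcal/mol. That lies inside the span of the card's middle eight tenths. At 0.2 kcal/mol too high, the estimate's miss is smaller than the card's mean error of 0.7 kcal/mol. At the saddle point, Si7-C6 measures 2.14 Å to 2.20 Å in eight of ten of the card's reactions, 2.15 Å by the card's estimate and 2.14 Å in the calculation; Si7-C4 measures 2.14 Å to 2.19 Å in eight of ten of the card's reactions, 2.16 Å by the card's estimate and 2.16 Å in the calculation. Judged by how far the bond changes have come, the transition state is central.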